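Two drawings lie in front of me, and I take them in order. The first reaction is `C[C:11](=[CH2:8])[CH:12]1N[C:14]1(N)[CH2:6]N>>C[C:11]([CH3:8])=[CH:12]N/[C:14](N)=[CH:6]\N`. The second reaction is `[H]/N=C1\C[NH:1][C:5](=O)[N:7]=[CH:2]1>>[H]/N=C1\C[NH:1][CH:2]1[N:7]=[C:5]=O`.

I start with the first reaction and read what goes in. The reactant is an aziridine: a ring of three atoms, made of C12, C14 and one nitrogen that carries a hydrogen. C12 carries one hydrogen and an isopropenyl group. In that group C11 bears a methyl group and is double-bonded to the methylene end, C8. C14 carries no hydrogen at all. It bears an amino group and an aminomethyl arm, and C6 is the carbon of that arm. H6 is one of the two hydrogens on C6. I count six carbons and three nitrogens, nine heavy atoms.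

Now the other end of the arrow. The product has no ring. A chain runs from C11 through C12 and the former ring nitrogen to C14, and on to C6. C11 now carries two methyl groups, and one of them is C8, which has taken up H6. So a hydrogen has travelled from the arm on C14 to the methylene end of the isopropenyl group.

I go through the bonds one at a time. C8-H6 forms. C6-H6 breaks. C14-C12 breaks, and the ring opens at its one carbon-carbon bond. The two ring bonds to nitrogen stay in place, so that nitrogen now links C12 and C14 in the chain. C14-C6 rises to a double bond. C11-C12 rises to a double bond. C8-C11 drops to a single bond. That makes one bond formed, two broken and three changed in order. The reacting atoms form a ring of six atoms at the transition state: H6, C6, C14, C12, C11 and C8. What is new at the end is a pair of carbon-carbon double bonds, one on each side of the chain nitrogen. Both amino groups now stand on one of them, on C14 and on C6. I count the bonds to hydrogen in the reactant and reach thirteen: three on the methyl group, two on C8, one on C12, one on the ring nitrogen, two on C6 and two on each amino group.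

The level is ωB97M-V/def2-TZVP on geometries from B3LYP-D3(BJ)/def2-SVP in the gas phase throughout; each barrier is counted from the minimum at the reactant end of the path. Zero-point and thermal terms come from a frequency calculation at B3LYP-D3(BJ)/def2-SVP, at 298.15 K. For the first reaction, in kcal/mol: 58.2 in electronic energy, 54.0 with zero-point energy, 53.7 as an enthalpy, 55.0 as a free energy (harmonic, 1 atm), 54.7 as a free energy (low modes after Grimme, 1 M).

The second reaction starts from a ring of six atoms. Going round it I meet N1, C5, N7, C2, a carbon that bears an imine group, and a methylene carbon that leads back to N1. C5 carries a doubly bonded oxygen, so it is a carbonyl carbon between two nitrogens. N7 is double-bonded to C2. N1 and C2 carry one hydrogen each. The imine nitrogen outside the ring carries one too. I count four carbons, three nitrogens and one oxygen, eight heavy atoms. The bonds to hydrogen come to five: those three and the two on the methylene carbon.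

Now the product. It has a ring of four atoms: N1, C2, the imine carbon and the methylene carbon. C2 carries an isocyanate group, and N7, C5 and the oxygen make up that group. So N1 has traded C5 for C2, and N7 and C5 have left the ring, with N7 still attached to C2.

The bonds again, one at a time. N1-C2 forms. N1-C5 breaks. C2-N7 drops to a single bond. C5-N7 rises to a double bond. That makes one bond formed, one broken and two changed in order. The reacting atoms form a ring of four atoms at the transition state: N1, C2, N7 and C5. Every hydrogen stays on the atom where it started. The imine group and the methylene carbon come through untouched.

From electronic energy to free energy, the second reaction's barrier in kcal/mol reads 57.2 (electronic energy), 55.2 (zero-point energy added), 54.9 (enthalpy), 55.8 (free energy, harmonic, 1 atm), 55.5 (free energy, low modes after Grimme, 1 M).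

I lay the two drawings side by side. Both reactants carry a ring and three nitrogens. The ring of the first reactant has three atoms, and the ring of the second has six. The first reaction ends in an open chain, and the second ends in a ring of four atoms with an isocyanate group on it. Oxygen appears in the second drawing alone. The bond that breaks in the ring joins two carbons on one side and a nitrogen to a carbonyl carbon on the other. The first reaction goes in with one double bond and comes out with two. The second goes in with three double bonds and comes out with three, one of them moved.

Moving the standard state from 1 atm to 1 M leaves both free-energy barriers as they are: in each reaction one species goes in and one saddle point comes out. The low modes' treatment after Grimme moves the first reaction's barrier by -0.3 and the second's by -0.3 kcal/mol in the last step, apart from the standard state.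

One drawing carries a hydrogen from carbon to carbon and the other shifts a ring nitrogen from carbon to carbon, and in the first reaction a hydrogen is among the atoms whose bonds form or break, in the second reaction none is; both start from one molecule and end as one; the two are paired because their electronic barriers lie within 5.0 kcal/mol, their heavy atoms within three, they share no molecule and are not of one class. In electronic energy and in free energy (low modes after Grimme, 1 M) alike the two barriers lie within 1.0 kcal/mol of each other. Zero-point energy gives -2.2, the step to enthalpy 0.0, the step to free energy +0.4 and the last step 0.0 kcal/mol to the first reaction's barrier less the second's: in sum -1.8 kcal/mol, from +1.0 kcal/mol in electronic energy to -0.8 kcal/mol in free energy (low modes after Grimme, 1 M); a plus raises the first reaction's barrier against the second's. No other step moves the gap as far as zero-point energy does; among pairs of this kind (a hydrogen at the changing bonds in one reaction alone; both from one molecule to one) drawn as this one is, computed alike, in which one step leads at all, it is that step in 74 of every 100. Zero-point energy shifts the first reaction's barrier by -4.2 and the second reaction's by -2.0 kcal/mol; 2.2 kcal/mol lies between the two steps, and the lower one is the first reaction's.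

C6-H6 sits on the aminomethyl arm, on the carbon attached to ring atom C14. Above 2,500 cm-1 the first reaction has thirteen modes in the reactant and twelve at the saddle point, the second five and five; in both the first count equals the number of bonds to hydrogen atoms; C6-H6, the one bond to hydrogen that breaks in the first reaction, stands beside one such mode that is missing at its saddle point; the second reaction has no bond to hydrogen that breaks and keeps every such mode. Each drawing has its bonds to hydrogen and everything else, and of the two zero-point steps the modes above 2,500 cm-1 give -4.2 in the first reaction and 0.0 kcal/mol in the second, 4.2 kcal/mol apart, the lower in the first reaction; all other modes together give 0.0 in the first and -2.0 kcal/mol in the second. In my pair the hydrogen at the changing bonds is H6, and the zero-point step is the lower where a hydrogen is among the atoms whose bonds form or break, as in 79 of 100 pairs of this kind; here every pair of the kind is counted, whichever step leads, and only the two zero-point steps are compared. In the first reaction one stretch of a bond to hydrogen, a mode above 2,500 cm-1, is there in the reactant and not at the saddle point: that of the bond that breaks; its zero-point energy comes off the barrier; all other modes together take back 2.0 kcal/mol of the 4.2 kcal/mol that the modes above 2,500 cm-1 put between the two zero-point steps.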